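Take the first structure as it is drawn, `[H]/N=[CH:10]/[NH:4][CH2:1]O`, and read it with me atom by atom. At one side stands an imine nitrogen with its hydrogen, double-bonded to a carbon that we label C10. C10 holds a single bond to a nitrogen, N4. N4 carries a hydrogen of its own and a carbon, C1. C1 bears a hydroxyl group and two hydrogens, one of them named H1. With the labels written in, the molecule is `[H]/N=[CH:10]/[NH:4][CH2:1]O`. Its partner is ethene, `C=C`, or with labels `[CH2:5]=[CH2:8]`: two carbons, C5 and C8, joined by a double bond, and on C5 a hydrogen called Ha. What does the opening step change? In step 1 C10-C5 and N4-Ha form and Ha-C5 and N4-C10 break. Which atoms take part? C10, C5, Ha and N4. At the saddle point the reacting atoms form a ring of four atoms.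

What do you get? Two molecules, `NCO` and `[H]/N=C/C=C`. Read the labelled drawing of the amine, `O[CH2:1][NH2:4]`. In the reactant N4 stood between two carbons; in the product it is bonded to Ha and is an amino group on the carbon that bears the hydroxyl group. Now the partner product, `[H]/N=[CH:10]/[CH:5]=[CH2:8]`. C10 is bonded to C5, where in ethene Ha stood. The imine carbon carries a vinyl group, and the carbon-carbon double bond of ethene is drawn double here too. You can say it in one line: an amino substituent on C10 in the reactant, a vinyl substituent on C10 in the product.

The drawings show the two sides only. How far has each of the four bonds come at the saddle point? A word on terms comes with the numbers: by bond order is meant the Wiberg bond order in the IAO basis, by charge the IAO charge, at B3LYP-D3(BJ)/def2-SVP on the data set's geometries. For the two bonds that form, the calculation finds a C10-C5 bond order of 0.31 at the saddle point of step 1 and an N4-Ha bond order of 0.60. For the two that break, the values are an Ha-C5 bond order of 0.22 and an N4-C10 bond order of 0.88. And the distances in that four-membered ring? The optimised structure has 2.27 Å for C10-C5 and 1.13 Å for N4-Ha and 1.68 Å for Ha-C5 and 1.52 Å for N4-C10.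

Now we come to the joint between the two steps, and a caution belongs here. Labels run through the whole chain; which of several like atoms carries a label into the next step is our convention and no finding.

Set the two products side by side as the reactants of the second step, `O[CH2:1][NH2:4]` and `[H]/N=[CH:10]/[CH:5]=[CH2:8]`. What does the amine offer? Two neighbouring atoms, C1 and N4, each with a hydrogen: H1 on C1 and Ha on N4. What does the vinyl imine offer? Two neighbouring carbons, C5 and C8, joined by a double bond. In step 2 H1-C5 and Ha-C8 form and C1-H1 and N4-Ha break. Count round with me: C1, H1, C5, C8, Ha, N4. At the saddle point the reacting atoms form a ring of six atoms. It is a double hydrogen transfer between two molecules.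

The product side is `[H]/N=C\O` and `[H]/N=C/CC`. Look at `[H]/[N:4]=[CH:1]\O`. C1 has its hydroxyl group and one hydrogen; N4 has one hydrogen. C1-N4 rises to a double bond. Look at `[H]/N=[CH:10]/[CH2:5][CH3:8]`. C5 carries the former H1, and C8 carries Ha. C5-C8 drops to a single bond. Where the vinyl group stood there is an ethyl group on the imine carbon, and the imine group beside it is drawn unchanged.

How do the four bonds to hydrogen stand at this saddle point? The forming pair comes out with an H1-C5 bond order of 0.41 at the saddle point of step 2 and an Ha-C8 bond order of 0.46. The breaking pair has a C1-H1 bond order of 0.50 and an N4-Ha bond order of 0.47. And the two heavy-atom bonds of the ring? Computed there are a C1-N4 bond order of 1.33 and a C5-C8 bond order of 1.31. The distances are 1.42 Å for H1-C5 and 1.36 Å for Ha-C8 and 1.32 Å for C1-H1 and 1.30 Å for N4-Ha. From the first structure to the last, by the labels: C10-C5, H1-C5 and Ha-C8 are there at the end and were not at the start; Ha-C5, N4-C10 and C1-H1 were there at the start and are not at the end; N4-Ha forms and breaks again on the way. How high do the two saddle points stand, and where does the last side lie?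

Now the energies, and the opening group of statements tells you what kind they are, whose they are, and how the steps were joined. At B3LYP-D3/TZVP in the gas phase, all energies are electronic energies, without zero-point or thermal corrections; a barrier counts from the side before its step, each molecule optimised on its own. Bond orders and charges are ours, at B3LYP-D3(BJ)/def2-SVP on the RGD1 data set's geometries; the energies, at B3LYP-D3/TZVP, are the set's own; it tied each saddle point to its reaction by a trained classifier and reports no path followed from any of them at a DFT level. The data set computed each step by itself, as a separate entry. Laying them end to end is our doing: one entry's product side is the next entry's reactant side, and its energies in the two entries agree within 0.05 kcal/mol. Nothing in the numbers says that a molecule would take this road. Step by step, in kcal/mol from the starting molecules, a minus sign for below: barrier 71.2, saddle point 71.2, products -0.8; barrier 44.4, saddle point 43.6, products -10.9.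

The closing group picks out the marks on that line of numbers. The highest point of this chain is the saddle point of step 1, 71.2 kcal/mol above the starting molecules. For the second step: the products of step 1 lie 0.8 kcal/mol below the starting molecules; step 2's barrier is 44.4 kcal/mol; so its saddle point lies 43.6 kcal/mol above the starting molecules. Judged by electronic energy, step 1 is the slowest step of this chain: its barrier, 71.2 kcal/mol, is the largest, and it is also the largest rise to any later saddle point. The end of this chain lies 10.9 kcal/mol below the starting molecules.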